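`COc1cccc(-[n:4]2[n:2][n:5][c:7](C)[n:6]2)c1`

Start with what you can see on the page. You have a five-membered ring of four nitrogens and one carbon. N4 carries a phenyl ring with a methoxy group meta to the ring nitrogen. C7 carries a methyl group and sits between N5 and N6. N2 lies between N4 and N5 and bears no group at all. Here is the step as drawn: `COc1cccc(-[n:4]2[n:2][n:5][c:7](C)[n:6]2)c1>>COc1cccc([N-:4][N+:6]#[C:7]C)c1.[N:2]#[N:5]`.

As drawn, from left to right, this step is a loss of dinitrogen from a 2,5-disubstituted tetrazole to a nitrile imine.

Which bonds go? C7-N5 breaks and N4-N2 breaks, so N2 and N5 leave as dinitrogen. What stays behind is a chain of N4, N6 and C7, drawn with a negative charge on N4, a positive charge on N6 and a triple bond between N6 and C7.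

What should that cost? The forecaster reasoned that the evenly spread pi system of the ring would offer no weak bond to start from. It reasoned that the transition state would have to stretch two bonds at once. The dinitrogen triple bond would only partly form there. The forecaster judged that the aryl group would help the dipole somewhat. A meta methoxy group should give little direct help to the charge on N4. The methyl group on C7 should change the picture only slightly.

And the products? The forecaster reasoned that the strong triple bond of dinitrogen would repay part of the cost of giving up the ring. It expected the nitrile imine to be a charge-separated dipole of high energy, and it judged the step to stay clearly uphill in electronic energy.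

Now you need a convention. Unless something else is named, an energy here is an electronic energy at ωB97M-V/def2-TZVP on geometries from B3LYP-D3(BJ)/def2-SVP in the gas phase, and a barrier is counted from the minimum at the reactant end of the path.

So how high is the barrier? The calculation finds a barrier in electronic energy above the minimum at the reactant end of the path at ωB97M-V/def2-TZVP//B3LYP-D3(BJ)/def2-SVP in the gas phase that comes to 46.8 kcal/mol. The blind forecast of 44.0 kcal/mol for the barrier in electronic energy above the minimum at the reactant end of the path at ωB97M-V/def2-TZVP//B3LYP-D3(BJ)/def2-SVP in the gas phase was 2.8 kcal/mol too low.

You can now walk through the other kinds of energy for this same saddle point. A molecule keeps vibrational energy even in its lowest state. With that term in place, you have a barrier in electronic energy with zero-point energy above the minimum at the reactant end of the path at ωB97M-V/def2-TZVP//B3LYP-D3(BJ)/def2-SVP in the gas phase that comes to 43.2 kcal/mol.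

What does enthalpy give? You arrive at a barrier in enthalpy above the minimum at the reactant end of the path at ωB97M-V/def2-TZVP//B3LYP-D3(BJ)/def2-SVP in the gas phase that comes to 43.9 kcal/mol. The step to free energy brings a barrier in free energy (harmonic, 1 atm) above the minimum at the reactant end of the path at ωB97M-V/def2-TZVP//B3LYP-D3(BJ)/def2-SVP in the gas phase that comes to 42.5 kcal/mol. Treat the low modes differently and you read a barrier in free energy (low modes after Grimme, 1 atm) above the minimum at the reactant end of the path at ωB97M-V/def2-TZVP//B3LYP-D3(BJ)/def2-SVP in the gas phase that comes to 42.6 kcal/mol.

The standard state remains. With harmonic modes you get a barrier in free energy (harmonic, 1 M) above the minimum at the reactant end of the path at ωB97M-V/def2-TZVP//B3LYP-D3(BJ)/def2-SVP in the gas phase that comes to 42.5 kcal/mol. With the low modes after Grimme you get a barrier in free energy (low modes after Grimme, 1 M) above the minimum at the reactant end of the path at ωB97M-V/def2-TZVP//B3LYP-D3(BJ)/def2-SVP in the gas phase that comes to 42.6 kcal/mol.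

Where does the step lead? The path closes with a reaction energy of 18.4 kcal/mol in electronic energy between the minima at the two ends of the path at B3LYP-D3(BJ)/def2-SVP in the gas phase. The calculation also reports a reaction energy of 20.1 kcal/mol in electronic energy between the minima at the two ends of the path at ωB97M-V/def2-TZVP//B3LYP-D3(BJ)/def2-SVP in the gas phase. The blind forecast of 25.0 kcal/mol for the reaction energy in electronic energy between the minima at the two ends of the path at ωB97M-V/def2-TZVP//B3LYP-D3(BJ)/def2-SVP in the gas phase was 4.9 kcal/mol too high.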